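Exam question: which bonds does the step `COCC[C:8]#[CH:1].C1CO[BH:9]O1>>COCC/[CH:8]=[CH:1]/[B:9]1OCCO1` make and break, and what barrier does it carry? The bonds to be made are C1-B9 and C8-H9, and the bond to be broken is B9-H9. The step drawn here, read from left to right, is a hydroboration of an alkyne by a free monomeric borane, boron and hydrogen adding to one side over four centres. The alkyne `COCC[C:8]#[CH:1]` is terminal: C1 bears one hydrogen, and C8 bears a chain of two methylene groups that ends in a methoxy group. C1-C8 is drawn triple in the alkyne and double in the product. The borane `C1CO[BH:9]O1` is a five-membered ring of one boron, two oxygens and two methylene carbons. B9 is that boron: it bears the two ring oxygens and H9. In the product `COCC/[CH:8]=[CH:1]/[B:9]1OCCO1`, the terminal carbon C1 bears B9 and its own hydrogen, the internal carbon C8 bears the former H9 and the chain, and B9 and the chain stand trans across the double bond. On geometries from B3LYP-D3(BJ)/def2-SVP throughout: electronic energies in the gas phase, with barriers from the separated molecules. -5.0 kcal/mol: by so much this step's barrier moves from B3LYP/def2-SVP, 36.1 kcal/mol, to B3LYP-D3(BJ)/def2-SVP, 31.1 kcal/mol. Eight of ten of the 126 steps of its class computed alike show a move between -8.4 kcal/mol and -5.3 kcal/mol, with a median of -6.3 kcal/mol: this step lies over the upper end of that span. Take what B3LYP/def2-SVP gives for the barrier of a next step computed alike, add the class's median, and the result estimates the B3LYP-D3(BJ)/def2-SVP barrier within an allowance of 2.1 kcal/mol: for eight of ten or more of the counted steps the allowance was enough. Before anything is added, this step's two barriers stand 5.0 kcal/mol apart; adding the median gives 29.8 kcal/mol and leaves 1.3 kcal/mol: within the allowance; that allowance is the span's longer side from the median: a step can lie beyond the end nearer the median and within the allowance. This step is itself among the 126 steps counted.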